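The bonds at stake stand in `CC[CH2:2][C:8]Cl>>CC/[CH:2]=[CH:8]\Cl`: H2-C8 forms and H2-C2 breaks. The step drawn here, read from left to right, is a 1,2-shift of hydrogen in a singlet carbene. Trust the drawing for the atoms alone, and read them one at a time. In the reactant, C8 is the carbene carbon: it carries the chlorine, it is joined to C2, and those are the two bonds it has. C2 carries H2, a second hydrogen and the ethyl group, besides its bond to C8. In the product, C8 holds the former H2 and its chlorine, C2 holds the second hydrogen and the ethyl group, and C2-C8 rises to a double bond.

Count the hydrogens as a check. C2 has two in the reactant and one in the product; C8 has none in the reactant and one in the product. H2 is the atom that changes partner: it starts on C2 and ends on C8. The chlorine stays on C8, the two carbons of the ethyl group take part in none of the drawn changes, and both sides hold the same atoms, with no second molecule entering.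

Energies and distances lie outside what a drawing can show, so the calculation has to supply them. Unless the sentence names something else, read every energy as electronic energy at B3LYP-D3(BJ)/def2-SVP in the gas phase and every barrier as measured from the minimum at the reactant end of the path. Bond orders are Wiberg bond orders in the IAO basis and charges are IAO charges. The path runs in one stage.

Take H2 and its two carbons. How far does H2 stand from C8 near the start of the stretch in which the bonds change, and what order has H2-C2 there? 6% of the way along the stretch of the path in which the bonds change, the electronic energy at B3LYP-D3(BJ)/def2-SVP in the gas phase lies 1.6 kcal/mol above the minimum at the reactant end of the path; H2-C8 measures 1.84 Å (bond order 0.10), H2-C2 measures 1.13 Å (0.82).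

Keep H2, C2 and C8 in view. Where along that stretch does the transition state lie? The transition state comes at 50% of the stretch of the path in which the bonds change.

How high does it stand, and what does a second functional say on the same geometry? The calculation gives a barrier that comes to 8.5 kcal/mol above the minimum at the reactant end of the path, in electronic energy at B3LYP-D3(BJ)/def2-SVP in the gas phase. Beside it stands a barrier that comes to 8.0 kcal/mol above the minimum at the reactant end of the path, in electronic energy at ωB97M-V/def2-TZVP//B3LYP-D3(BJ)/def2-SVP in the gas phase.

How far, in bond order, have H2-C8 and H2-C2 come at the transition state? The two forming and breaking bonds have made 44% of their change in bond order at the transition state, on average: by that measure (under 40% early, over 60% late) it is central; where it lies on the way, in per cent of the stretch, is another measure.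

Now look at H2 where it stands between C2 and C8: what lengths and orders do its two bonds have at that point? 50% of the way along the stretch of the path in which the bonds change, the electronic energy at B3LYP-D3(BJ)/def2-SVP in the gas phase lies 8.5 kcal/mol above the minimum at the reactant end of the path; H2-C8 measures 1.35 Å (bond order 0.42), H2-C2 measures 1.29 Å (0.49). At 50% of that stretch the path is not yet at its end: the energy there lies 70.3 kcal/mol above the minimum at the product end of the path. Overall the calculation finds a reaction energy of -61.8 kcal/mol between the minima at the two ends of the path, in electronic energy at B3LYP-D3(BJ)/def2-SVP in the gas phase.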